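Here is the structure I am working from: `COc1cc2c(cc1OC)[CH2:6][N:3]([C:7](=[O:2])/[CH:4]=[C:5](\C)c1c(-c3ccccc3)n(C)c3ncccc13)[CH2:1]C2`. The source of the geometries and energies is a neural network potential, OrbMol v2. I start at the far left, with the pair of methoxy groups on the benzene ring. That benzene ring shares an edge with a saturated ring containing N3. Walking around this ring, C6 is the methylene joining the benzene ring directly to N3, while C1 reaches the benzene ring through another methylene. At the other end of the molecule sits a pyrrole ring fused to a pyridine ring, with a methyl group on the pyrrole nitrogen and a phenyl group on the neighbouring ring carbon. This fused system hangs from C5, which also carries a methyl group. A double bond joins C5 to C4, and C4 is bonded to the carbonyl carbon C7, which holds O2 and N3. That brings me to the moving part, C7-N3. The motion is a rotation around the carbon-nitrogen bond of a tertiary amide.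

On one end of the bond sit C6 and C1, on the other O2 and C4. The drawing leaves a lot open. Which ring methylene sits on the side of O2 at each end of the step? How far does each torsion travel, and where do the ring methylenes point at the top? Does C7-N3 stretch on the way up? Does N3 stay flat, or does it fold? Do the bonds at C7 respond, and does the chain beyond C7 stay still? What does the crossing cost in each direction?

C6 and C1 trade places: C6 is on the side of O2 in the first minimum, C1 in the second minimum. The torsion O2-C7-N3-C6 passes from about 0° through 64° at the saddle point to about 170°. The torsion O2-C7-N3-C1 goes from about -160° in the first minimum to -58° in the transition state and to about 0° in the second minimum. At the saddle point both groups on N3 lean toward O2, one on each face of the carbonyl plane.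

Now the bond itself and its nitrogen. In the first minimum C7-N3 is 1.37 Å, at the saddle point 1.45 Å, in the second minimum 1.37 Å. The total of the bond angles around N3 is 358° in the first minimum, about 330° at the saddle and 359° in the second minimum.

Then the carbonyl carbon and the chain. C7-O2 moves from 1.22 Å through 1.21 Å at the saddle point to 1.23 Å. C7-C4 passes from 1.49 Å through 1.46 Å in the transition state to 1.49 Å. The departure from flat about C7-C4 reads about 5° in the transition structure, against about 30° in the first minimum and about 35° in the second minimum. A turn about C7-C4 comes with the motion.

Last, the energies. Gas-phase electronic energy is meant, counted from the first minimum. The forward step carries a barrier of 15.0 kcal/mol. The path started from a single initial conformer. The step ends 2.8 kcal/mol above its start. The second minimum faces a barrier of 12.2 kcal/mol for the way back. The potential mimics ωB97M-V in def2-TZVPD. One item for later, on N3. Only one of the two paths over the top was followed.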